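Which groups sit on the reacting atoms of `OC[CH2:1][C:7](O)(O)[OH:2]>>O[C:7](O)=[O:2].OC[CH3:1]`? C7 carries three hydroxyl groups, one of them the O2-H2 group, and its fourth bond goes to C1. C1 is a methylene carbon; its other neighbour is a second methylene carbon, which bears the remaining hydroxyl group. The reactant `OCCC(O)(O)O` is a chain of three carbons with four hydroxyl groups, one at one end and three at the other.

This step is classed by the bonds that change in it: a carbon-hydrogen bond forms, a carbon-carbon bond breaks, a hydrogen-oxygen bond breaks and a carbon-oxygen single bond becomes a double bond; the other members are steps that start from one molecule, taken from two public data sets and computed anew, that share this pattern. The sorting looks at the changing bonds and at which of them share an atom, at nothing beyond in the molecule; the members hold up to 10 non-hydrogen atoms.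

Which bonds change, and between which atoms? O2-H2 breaks and C1-H2 forms. C7-C1 breaks, and the one molecule becomes two. C7-O2 rises to a double bond.

What do the reacting atoms form at the saddle point? C1, C7, O2 and H2 form a ring of four atoms there.

What is new in the products? Carbonic acid `[O:2]=[C:7](O)O` has its carbon-oxygen double bond at C7, which now bears O2 and two hydroxyl groups. Ethanol `[CH3:1]CO` has a methyl end at C1, which now bears the former H2 among its three hydrogens.

In this class one molecule passes through the saddle point; level, geometries and harmonic frequencies: B3LYP-D3(BJ)/def2-SVP; an ideal gas, 298.15 K, 1 atm; barriers count from the minimum at the reactant end of the path. To reach a free energy of activation the electronic barrier is corrected for zero-point energy, for thermal enthalpy and, through minus the temperature times its change, for entropy. In electronic energy the barrier is 69.0 kcal/mol, in free energy 63.4 kcal/mol: this step's correction comes to -5.6 kcal/mol. By itself the entropy term is -0.1 kcal/mol: on one molecule's way to the saddle point, translation and nearly all rotation stay as they were. Among 191 steps of this class the correction runs from -6.4 kcal/mol to -3.9 kcal/mol in four cases of five, with -5.2 kcal/mol as its median; the step told here lies inside that range. On a further step of the class take 5.2 kcal/mol off the electronic barrier and keep a margin of 1.3 kcal/mol: that held in at least four of five counted steps. On this step the rule predicts 63.8 kcal/mol, the calculation finds 63.4 kcal/mol, 0.4 kcal/mol away, inside the margin.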